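The left-hand partner `[BH3-:3][NH2+:4]c1ccc(Br)cc1` is an amine borane. Its nitrogen N4 carries a benzene ring with a bromine on the ring carbon opposite N4, and it is bonded directly to the boron B3. As drawn, N4 bears a formal positive charge and two hydrogens, and B3 bears a formal negative charge and three hydrogens. The other partner, `COC[CH:2]=[O:5]`, is an aldehyde: C2 carries one hydrogen and a methoxymethyl group, and it is double-bonded to O5, which carries no hydrogen. The labelled reaction is `Brc1ccc([NH2+:4][BH3-:3])cc1.COC[CH:2]=[O:5]>>Brc1ccc([NH:4][BH2:3])cc1.COC[CH2:2][OH:5]`. As drawn, from left to right, this step is a transfer of two hydrogens from an amine borane to a carbonyl group.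

Comparing the two sides of the arrow, H3 moves from B3 to C2 and H4 moves from N4 to O5. H4-O5 and H3-C2 are the new bonds, and H4-N4 and B3-H3 are lost. C2-O5 drops to a single bond, which leaves the alcohol `COCCO` on the right. Beside it stands `[BH2:3][NH:4]c1ccc(Br)cc1`, in which B3 keeps two hydrogens, N4 keeps one, and the two atoms remain bonded to each other with no formal charges drawn. Each moving hydrogen has one bond to lose and one to gain, so four bonds describe the step.

What follows is electronic energy at B3LYP-D3(BJ)/def2-SVP in the gas phase, with each barrier counted from the complex of the two partners, wherever nothing else is named. Bond orders are Wiberg bond orders in the IAO basis. The path runs in one stage.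

The atoms to watch are H4 and H3, with O5 and C2 as their new partners. Where do H4 and H3 stand near the start of the stretch in which the bonds change? At 1% of the stretch of the path in which the bonds change, the electronic energy at B3LYP-D3(BJ)/def2-SVP in the gas phase is 3.5 kcal/mol above the complex of the two partners, with H4-O5 at 1.72 Å (bond order 0.09), H3-C2 at 2.07 Å (0.06), H4-N4 at 1.04 Å (0.79), B3-H3 at 1.23 Å (0.89).

How high is the barrier to moving H3 onto C2 and H4 onto O5? The calculation finds a barrier that comes to 8.2 kcal/mol above the complex of the two partners, in electronic energy at B3LYP-D3(BJ)/def2-SVP in the gas phase. Beside it stands a barrier that comes to 11.9 kcal/mol above the complex of the two partners, in electronic energy at ωB97M-V/def2-TZVP//B3LYP-D3(BJ)/def2-SVP in the gas phase.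

Where does the transition state lie? The transition state comes at 39% of the stretch of the path in which the bonds change. Judged by how far the bond changes have come at the transition state, 35% on average (under 40% early, over 60% late), the transition state is early; the per cent of the stretch says where it lies on the way, which is another measure.

What do the four bonds at H3 and H4 look like at that saddle point? At 39% of the stretch of the path in which the bonds change, the electronic energy at B3LYP-D3(BJ)/def2-SVP in the gas phase is 8.2 kcal/mol above the complex of the two partners, with H4-O5 at 1.37 Å (bond order 0.29), H3-C2 at 1.45 Å (0.37), H4-N4 at 1.15 Å (0.58), B3-H3 at 1.35 Å (0.56). At the transition state, H4-N4 and H4-O5 are about equally far along, and B3-H3 and H3-C2 are about equally far along at the transition state.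

On the other side of the saddle point, the atoms to read are again O5 and C2. At 76% of the stretch of the path in which the bonds change, the electronic energy at B3LYP-D3(BJ)/def2-SVP in the gas phase is 13.8 kcal/mol below the complex of the two partners, with H4-O5 at 0.97 Å (bond order 0.78), H3-C2 at 1.12 Å (0.82), H4-N4 at 1.76 Å (0.09), B3-H3 at 1.72 Å (0.12). The path goes on beyond the point at 76% of that stretch: the energy there is still 10.4 kcal/mol above the minimum at the product end of the path. For the whole step, the calculation gives a reaction energy that comes to -24.2 kcal/mol between the minima at the two ends of the path, in electronic energy at B3LYP-D3(BJ)/def2-SVP in the gas phase.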